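`CC[N+:7](=[CH2:4])[O-:6].COc1cccc([C:9]#[CH:8])c1`

Five atoms make up the ring in which the bonds change: C4, N7 and O6 of the one molecule, C8 and C9 of the other. Drawn with its labels, the step is `CC[N+:7](=[CH2:4])[O-:6].COc1cccc([C:9]#[CH:8])c1>>CC[N:7]1[CH2:4][CH:8]=[C:9](c2cccc(OC)c2)[O:6]1`. The step drawn here, read from left to right, is a 1,3-dipolar cycloaddition of a nitrone to an alkyne.

Read the drawing atom by atom and trust nothing else yet. In `[CH2:4]=[N+:7]([O-:6])CC`, N7 carries the ethyl group and a formal positive charge, O6 carries a formal negative charge, and C4 is a methylene end joined to N7 by a double bond. In `[CH:8]#[C:9]c1cccc(OC)c1`, C8 is the terminal carbon of the triple bond, bearing one hydrogen, and C9 carries the methoxyphenyl ring. In `CC[N:7]1[CH2:4][CH:8]=[C:9](c2cccc(OC)c2)[O:6]1`, C4 is bonded to N7 and C8, and O6 to N7 and C9. Two bonds form, C4-C8 and O6-C9. C4-N7 drops to a single bond. C8-C9 stands triple on the left of the arrow and double on the right. The drawing names these bonds and stops there. What happens to them has to be asked of the calculation.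

What follows is electronic energy at B3LYP-D3(BJ)/def2-SVP in the gas phase, with each barrier counted from the complex of the two partners, wherever nothing else is named. The bond orders are of Wiberg's kind, in the IAO basis.

What lengths do C4-C8 and O6-C9 have on the way up, and what energy goes with them? 24% into the stretch of the path in which the bonds change, the electronic energy at B3LYP-D3(BJ)/def2-SVP in the gas phase stands at 14.7 kcal/mol above the complex of the two partners; C4-C8 is 2.31 Å long (bond order 0.20), O6-C9 is 2.37 Å long (0.14).

Where, then, does the transition state lie? The transition state is reached at 37% of the stretch of the path in which the bonds change. And how high is it? In the calculation the climb comes out as a barrier of 16.7 kcal/mol in electronic energy above the complex of the two partners at B3LYP-D3(BJ)/def2-SVP in the gas phase. A second calculation gives a barrier of 19.9 kcal/mol in electronic energy above the complex of the two partners at ωB97M-V/def2-TZVP//B3LYP-D3(BJ)/def2-SVP in the gas phase.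

How far have the two forming bonds moved by then? At the transition state the two forming bonds stand, on average, at 31% of their change in bond order; under 40% counts as early and over 60% as late, so it is early; the per cent of the stretch measures something else, the place on the way.

Can the two be trusted to change together, or does one go ahead of the other? Along the path O6-C9 lags behind C4-C8. At which point of the path does each reach the middle of its change? C4-C8 reaches half of its change at 44% of the stretch of the path in which the bonds change, and O6-C9 reaches half of its change at 61% of that stretch. The path runs in one stage.

Past the transition state, what has become of C4-C8 and O6-C9? 75% into the stretch of the path in which the bonds change, the electronic energy at B3LYP-D3(BJ)/def2-SVP in the gas phase stands at 6.4 kcal/mol below the complex of the two partners; C4-C8 is 1.60 Å long (bond order 0.92), O6-C9 is 1.84 Å long (0.68). From the point at 75% of that stretch the energy has 34.7 kcal/mol yet to fall to the minimum at the product end of the path. The calculation gives a -41.1 kcal/mol reaction energy in electronic energy between the minima at the two ends of the path at B3LYP-D3(BJ)/def2-SVP in the gas phase.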